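`C[CH2:7][OH:6].C[C@@H](c1ccc(Br)cc1)[CH:3]=[O:4]`

I read this the way I read any scheme, starting with what sits around the atoms that react. C7 carries a methyl group, the hydroxyl oxygen O6 and the hydrogen H7, and O6 carries H6. C3 is an aldehyde carbon, double-bonded to O4. Next to C3 stands a stereocentre bearing a methyl group and a para-bromophenyl ring. The reaction as drawn is `C[CH2:7][OH:6].C[C@@H](c1ccc(Br)cc1)[CH:3]=[O:4]>>C[CH:7]=[O:6].C[C@@H](c1ccc(Br)cc1)[CH2:3][OH:4]`. Two bonds form, H7-C3 and H6-O4, and two break, H7-C7 and O6-H6. On the drawing, C3-O4 drops to a single bond and C7-O6 rises to a double bond. The step drawn here, read from left to right, is an uncatalysed transfer of two hydrogens from an alcohol to a carbonyl group.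

So there are two questions for anyone who wants to quote this step. How high is the barrier, and how much of that number hangs on the level named beside it? The saddle point and the minima on both sides were optimised at B3LYP-D3(BJ)/def2-SVP, and every other level here is a single point on those geometries. Unless something else is named, an energy here is an electronic energy at B3LYP-D3(BJ)/def2-SVP in the gas phase and a barrier is counted from the separated molecules. For the step itself the calculation gives a barrier that comes to 18.0 kcal/mol in electronic energy above the separated molecules at B3LYP-D3(BJ)/def2-SVP in the gas phase. Across the arrow there is a reaction energy of -1.5 kcal/mol in electronic energy between the separate, relaxed molecules of the two sides at B3LYP-D3(BJ)/def2-SVP in the gas phase.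

What happens to those figures when the basis set changes and the dispersion term stays in? The first alternative brings a barrier that comes to 21.1 kcal/mol in electronic energy above the separated molecules at B3LYP-D3(BJ)/6-31G(d)//B3LYP-D3(BJ)/def2-SVP in the gas phase. Alongside it stands a reaction energy of -1.4 kcal/mol in electronic energy between the separate, relaxed molecules of the two sides at B3LYP-D3(BJ)/6-31G(d)//B3LYP-D3(BJ)/def2-SVP in the gas phase. Set against B3LYP-D3(BJ)/def2-SVP, B3LYP-D3(BJ)/6-31G(d)//B3LYP-D3(BJ)/def2-SVP raises the barrier, counted from the separated molecules, by 3.1 kcal/mol; both barriers are in electronic energy in the gas phase. The next basis set brings a barrier that comes to 23.5 kcal/mol in electronic energy above the separated molecules at B3LYP-D3(BJ)/def2-TZVP//B3LYP-D3(BJ)/def2-SVP in the gas phase. Beside that barrier stands a reaction energy of -1.1 kcal/mol in electronic energy between the separate, relaxed molecules of the two sides at B3LYP-D3(BJ)/def2-TZVP//B3LYP-D3(BJ)/def2-SVP in the gas phase. Set against B3LYP-D3(BJ)/def2-SVP, B3LYP-D3(BJ)/def2-TZVP//B3LYP-D3(BJ)/def2-SVP raises the barrier, counted from the separated molecules, by 5.5 kcal/mol; both barriers are in electronic energy in the gas phase.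

And what happens when the dispersion term comes out? With the basis set of the optimisation kept, the calculation arrives at a barrier that comes to 24.3 kcal/mol in electronic energy above the separated molecules at B3LYP/def2-SVP//B3LYP-D3(BJ)/def2-SVP in the gas phase. The two sides of the arrow then stand at a reaction energy of -0.6 kcal/mol in electronic energy between the separate, relaxed molecules of the two sides at B3LYP/def2-SVP//B3LYP-D3(BJ)/def2-SVP in the gas phase. At B3LYP-D3(BJ)/def2-SVP, in electronic energy, the D3(BJ) dispersion term lowers the barrier, counted from the separated molecules, by 6.3 kcal/mol. One combination remains, with the dispersion term out and the basis set changed as well. It brings a barrier that comes to 27.4 kcal/mol in electronic energy above the separated molecules at B3LYP/6-31G(d)//B3LYP-D3(BJ)/def2-SVP in the gas phase. With that barrier comes a reaction energy of -0.5 kcal/mol in electronic energy between the separate, relaxed molecules of the two sides at B3LYP/6-31G(d)//B3LYP-D3(BJ)/def2-SVP in the gas phase. Set against B3LYP-D3(BJ)/def2-SVP, B3LYP/6-31G(d)//B3LYP-D3(BJ)/def2-SVP raises the barrier, counted from the separated molecules, by 9.4 kcal/mol; both barriers are in electronic energy in the gas phase.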